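Two bonds have to be made in `C[C:4](=[O:3])/[CH:2]=[CH:1]/Cl.c1coc([CH:6]=[CH2:9])c1>>C[C:4]1=[CH:2][C@@H:1](Cl)[C@H:6](c2ccco2)[CH2:9][O:3]1`: C1-C6 and O3-C9. The drawing also shows what has to give way for them. C4-O3 drops to a single bond, C1-C2 drops to a single bond, C6-C9 drops to a single bond, and C2-C4 rises to a double bond. Reading the product, the new ring holds six atoms: O3, C4, C2, C1, C6 and C9. The methyl group stays on C4, the chlorine on C1 and the furan ring on C6, while C9 is the methylene end of the vinyl group, now joined to O3. The step drawn here, read from left to right, is a hetero-Diels-Alder reaction of a heterodiene with an alkene.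

The calculation located the saddle point and the minima on both sides at B3LYP-D3(BJ)/def2-SVP. At the saddle point the reacting atoms form a ring of six atoms, in an exo arrangement. Every further level is a single-point energy on those optimised structures. How high is the barrier on this set of structures, and what does the reaction energy come to? How far does each number differ from one level to another, and in which direction does each shift lie?

Unless something else is named, barriers are counted from the separated molecules and given in electronic energy, in the gas phase, at B3LYP-D3(BJ)/def2-SVP. For the level of the optimisation itself, the calculation gives a barrier of 20.9 kcal/mol above the separated molecules, in electronic energy at B3LYP-D3(BJ)/def2-SVP in the gas phase. The balance of the step comes out as a reaction energy of -27.7 kcal/mol between the separate, relaxed molecules of the two sides, in electronic energy at B3LYP-D3(BJ)/def2-SVP in the gas phase.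

Next, on those structures, the step carries a barrier of 29.7 kcal/mol above the separated molecules, in electronic energy at B3LYP/6-31G(d)//B3LYP-D3(BJ)/def2-SVP in the gas phase. Its balance stands at a reaction energy of -19.5 kcal/mol between the separate, relaxed molecules of the two sides, in electronic energy at B3LYP/6-31G(d)//B3LYP-D3(BJ)/def2-SVP in the gas phase. With B3LYP-D3(BJ)/def2-SVP as the reference, B3LYP/6-31G(d)//B3LYP-D3(BJ)/def2-SVP gives a barrier, counted from the separated molecules, that is 8.8 kcal/mol higher, in electronic energy in the gas phase.

Then, with the functional of the optimisation and another basis set, the step shows a barrier of 25.2 kcal/mol above the separated molecules, in electronic energy at B3LYP-D3(BJ)/def2-TZVP//B3LYP-D3(BJ)/def2-SVP in the gas phase. For the two sides the figure is a reaction energy of -20.6 kcal/mol between the separate, relaxed molecules of the two sides, in electronic energy at B3LYP-D3(BJ)/def2-TZVP//B3LYP-D3(BJ)/def2-SVP in the gas phase. With B3LYP-D3(BJ)/def2-SVP as the reference, B3LYP-D3(BJ)/def2-TZVP//B3LYP-D3(BJ)/def2-SVP gives a barrier, counted from the separated molecules, that is 4.3 kcal/mol higher, in electronic energy in the gas phase.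

Now, with another functional on that basis set, the climb comes out as a barrier of 27.6 kcal/mol above the separated molecules, in electronic energy at M06-2X/def2-TZVP//B3LYP-D3(BJ)/def2-SVP in the gas phase. The balance of the step is a reaction energy of -27.7 kcal/mol between the separate, relaxed molecules of the two sides, in electronic energy at M06-2X/def2-TZVP//B3LYP-D3(BJ)/def2-SVP in the gas phase. With B3LYP-D3(BJ)/def2-SVP as the reference, M06-2X/def2-TZVP//B3LYP-D3(BJ)/def2-SVP gives a barrier, counted from the separated molecules, that is 6.7 kcal/mol higher, in electronic energy in the gas phase.

Last, back on the basis set of the optimisation with a different functional, what comes out for the step is a barrier of 19.2 kcal/mol above the separated molecules, in electronic energy at PBE0-D3(BJ)/def2-SVP//B3LYP-D3(BJ)/def2-SVP in the gas phase. The two sides stand at a reaction energy of -36.1 kcal/mol between the separate, relaxed molecules of the two sides, in electronic energy at PBE0-D3(BJ)/def2-SVP//B3LYP-D3(BJ)/def2-SVP in the gas phase. With B3LYP-D3(BJ)/def2-SVP as the reference, PBE0-D3(BJ)/def2-SVP//B3LYP-D3(BJ)/def2-SVP gives a barrier, counted from the separated molecules, that is 1.7 kcal/mol lower, in electronic energy in the gas phase.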